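The bonds to be made in `[CH:7]#[N+:8][CH2-:3].Clc1cccc(C[C:9]#[CH:5])c1>>Clc1cccc(C[C:9]2=[CH:5][CH:7]=[N:8][CH2:3]2)c1` are C7-C5 and C3-C9, and no bond is drawn as breaking. As drawn, from left to right, this step is a 1,3-dipolar cycloaddition of a nitrile ylide to an alkyne.

The drawing shows who meets whom. C7 carries one hydrogen and is triple-bonded to N8, which bears the formal positive charge. C3 is the methylene end of the ylide and bears the formal negative charge. In the alkyne, C5 is the terminal carbon, and C9 is the internal carbon, which holds the methylene group leading to the chlorine-bearing benzene ring. C5-C9 and C7-N8 are each drawn triple on the left and double on the right. The product holds a five-membered ring.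

One saddle point stands between these two ends, and a barrier quoted for it can carry several values, all of them correct. From which starting point is the climb counted? What becomes of the number when the geometries stay as they are and the energies are evaluated at other levels? And where does the step lead?

For all that comes next, energies are given in electronic energy at ωB97M-V/def2-TZVP//B3LYP-D3(BJ)/def2-SVP in the gas phase, unless something else is named, and a barrier is counted from the separated molecules. Counted in this way, the calculation finds a barrier of 8.8 kcal/mol at ωB97M-V/def2-TZVP//B3LYP-D3(BJ)/def2-SVP in the gas phase, in electronic energy, above the separated molecules.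

So what about the starting point? The two partners can stand apart, and they can also form a complex, the minimum at the reactant end of the path. That minimum is a starting point of its own. The step then has a barrier of 13.8 kcal/mol at ωB97M-V/def2-TZVP//B3LYP-D3(BJ)/def2-SVP in the gas phase, in electronic energy, above the complex of the two partners.

The two zeros can also be compared at the level that produced the geometries. There the saddle point carries a barrier of 6.3 kcal/mol at B3LYP-D3(BJ)/def2-SVP in the gas phase, in electronic energy, above the separated molecules. Counted from the complex of the two partners the barrier in electronic energy at B3LYP-D3(BJ)/def2-SVP in the gas phase is 6.8 kcal/mol higher than counted from the separated molecules. One caution: in a basis of this size each partner borrows the other's basis functions once the two are close, which lowers the complex and the transition state by a few kcal/mol against the separated molecules (basis-set superposition).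

How far does the number move when the structures are kept and the level is changed? The barrier in electronic energy above the separated molecules in the gas phase, always with the saddle point and the minima on both sides as optimised at B3LYP-D3(BJ)/def2-SVP, comes to 6.3 kcal/mol at B3LYP-D3(BJ)/def2-SVP, 11.0 kcal/mol at B3LYP/6-31G(d), 7.8 kcal/mol at M06-2X/6-311+G(d,p), 10.1 kcal/mol at ωB97X-D/def2-TZVP and 8.8 kcal/mol at ωB97M-V/def2-TZVP. Each of these values can also be set against the level of the geometries, one at a time. To begin with, in electronic energy in the gas phase, the change from B3LYP-D3(BJ)/def2-SVP to B3LYP/6-31G(d)//B3LYP-D3(BJ)/def2-SVP raises the barrier, counted from the separated molecules, by 4.7 kcal/mol. Beside that shift, in electronic energy in the gas phase, the change from B3LYP-D3(BJ)/def2-SVP to M06-2X/6-311+G(d,p)//B3LYP-D3(BJ)/def2-SVP raises the barrier, counted from the separated molecules, by 1.5 kcal/mol. And for the last of the three, in electronic energy in the gas phase, the change from B3LYP-D3(BJ)/def2-SVP to ωB97X-D/def2-TZVP//B3LYP-D3(BJ)/def2-SVP raises the barrier, counted from the separated molecules, by 3.8 kcal/mol.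

Where does the step lead? The path ends at the minimum of the ring product `Clc1cccc(CC2=CC=NC2)c1`. The step has a -90.8 kcal/mol reaction energy at ωB97M-V/def2-TZVP//B3LYP-D3(BJ)/def2-SVP in the gas phase, in electronic energy, between the minima at the two ends of the path. It also shows a -86.5 kcal/mol reaction energy at B3LYP-D3(BJ)/def2-SVP in the gas phase, in electronic energy, between the minima at the two ends of the path.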